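How high is the barrier of the step that takes `COC(OC)[C@@H:1](C)[C:7](=O)[CH:8]=[N+:5]=[N-:3]` to `COC(OC)[C@@H](C)C=C=O` and `N#N`, and how far does that number differ from level to level?

C1-C8 has to form, and C1-C7 and C8-N5 have to break. C1, the carbon that bears the methyl group and the dimethoxymethyl group, leaves C7 and ends up bonded to C8. C7-C8 gains double-bond character, C7 keeps its oxygen, and N5 and N3 depart as a nitrogen molecule with a triple bond between them. The step drawn here, read from left to right, is a Wolff rearrangement.

Two questions stay open. How high does the saddle point stand over the reactant, and what is the reaction energy between the two sides? The saddle point and the minima on both sides were optimised at B3LYP-D3(BJ)/def2-SVP, and every other level named below is a single point on those geometries. Barriers are counted from the reactant at its lowest located minimum; unless something else is named they are given in electronic energy, in the gas phase, at B3LYP-D3(BJ)/def2-SVP.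

For the climb to the saddle point, the calculation finds a barrier in electronic energy above the reactant at its lowest located minimum at B3LYP-D3(BJ)/def2-SVP in the gas phase that comes to 43.4 kcal/mol. Between the two sides stands a -23.0 kcal/mol reaction energy in electronic energy between the separate, relaxed molecules of the two sides at B3LYP-D3(BJ)/def2-SVP in the gas phase.

The first single point changes the basis set alone. It yields a barrier in electronic energy above the reactant at its lowest located minimum at B3LYP-D3(BJ)/6-31G(d)//B3LYP-D3(BJ)/def2-SVP in the gas phase that comes to 40.1 kcal/mol. The two sides are separated by a -24.7 kcal/mol reaction energy in electronic energy between the separate, relaxed molecules of the two sides at B3LYP-D3(BJ)/6-31G(d)//B3LYP-D3(BJ)/def2-SVP in the gas phase. How far is this from the geometry's own level? Going from B3LYP-D3(BJ)/def2-SVP to B3LYP-D3(BJ)/6-31G(d)//B3LYP-D3(BJ)/def2-SVP, in electronic energy in the gas phase, lowers the barrier, counted from the reactant at its lowest located minimum, by 3.4 kcal/mol.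

The next two levels share one functional and differ in basis set. The first of them yields a barrier in electronic energy above the reactant at its lowest located minimum at M06-2X/6-31G(d)//B3LYP-D3(BJ)/def2-SVP in the gas phase that comes to 39.3 kcal/mol. Its value for the two sides is a -30.2 kcal/mol reaction energy in electronic energy between the separate, relaxed molecules of the two sides at M06-2X/6-31G(d)//B3LYP-D3(BJ)/def2-SVP in the gas phase. Set against the starting level, going from B3LYP-D3(BJ)/def2-SVP to M06-2X/6-31G(d)//B3LYP-D3(BJ)/def2-SVP, in electronic energy in the gas phase, lowers the barrier, counted from the reactant at its lowest located minimum, by 4.1 kcal/mol.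

The second of the pair has a barrier in electronic energy above the reactant at its lowest located minimum at M06-2X/6-311+G(d,p)//B3LYP-D3(BJ)/def2-SVP in the gas phase that comes to 35.9 kcal/mol. For the two sides it has a -33.4 kcal/mol reaction energy in electronic energy between the separate, relaxed molecules of the two sides at M06-2X/6-311+G(d,p)//B3LYP-D3(BJ)/def2-SVP in the gas phase. Again against the starting level, going from B3LYP-D3(BJ)/def2-SVP to M06-2X/6-311+G(d,p)//B3LYP-D3(BJ)/def2-SVP, in electronic energy in the gas phase, lowers the barrier, counted from the reactant at its lowest located minimum, by 7.5 kcal/mol.

A further functional comes in on that same basis set. The calculation now arrives at a barrier in electronic energy above the reactant at its lowest located minimum at ωB97X-D/6-311+G(d,p)//B3LYP-D3(BJ)/def2-SVP in the gas phase that comes to 37.5 kcal/mol. The two sides stand apart by a -30.8 kcal/mol reaction energy in electronic energy between the separate, relaxed molecules of the two sides at ωB97X-D/6-311+G(d,p)//B3LYP-D3(BJ)/def2-SVP in the gas phase. The shift is plain: going from B3LYP-D3(BJ)/def2-SVP to ωB97X-D/6-311+G(d,p)//B3LYP-D3(BJ)/def2-SVP, in electronic energy in the gas phase, lowers the barrier, counted from the reactant at its lowest located minimum, by 6.0 kcal/mol.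

The remaining level returns to the basis set of the geometry and changes the functional alone. On the saddle point it has a barrier in electronic energy above the reactant at its lowest located minimum at PBE0-D3(BJ)/def2-SVP//B3LYP-D3(BJ)/def2-SVP in the gas phase that comes to 48.1 kcal/mol. Across the step it has a -19.8 kcal/mol reaction energy in electronic energy between the separate, relaxed molecules of the two sides at PBE0-D3(BJ)/def2-SVP//B3LYP-D3(BJ)/def2-SVP in the gas phase. What is the shift here? Going from B3LYP-D3(BJ)/def2-SVP to PBE0-D3(BJ)/def2-SVP//B3LYP-D3(BJ)/def2-SVP, in electronic energy in the gas phase, raises the barrier, counted from the reactant at its lowest located minimum, by 4.7 kcal/mol.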